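`COC[C@@H:6]1[CH:2]=[CH:7][CH2:1][O:3][S@:5]1=O`

Let us begin with what we can read off the board. C6 carries the methoxymethyl group and is bonded to S5. S5 carries a doubly bonded oxygen and is joined to the ring oxygen O3, and O3 sits on the methylene carbon C1. On the other side of the ring, C2 and C7 share the double bond between C6 and C1, so we have a six-membered ring as drawn.

Written out, the step is `COC[C@@H:6]1[CH:2]=[CH:7][CH2:1][O:3][S@:5]1=O>>COC/[CH:6]=[CH:2]\[CH:7]=[CH2:1].O=[S:5]=[O:3]`.

As drawn, from left to right, this step is a retro-hetero-Diels-Alder loss of sulfur dioxide from a sultine to a diene.

We see that C6-S5 and C1-O3 break. C2-C7 drops to a single bond, while C6-C2 and C7-C1 rise to double bonds, and O3-S5 rises to a double bond in the sulfur dioxide.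

What would we say from the drawing alone? From the structures one would expect C6-S5 and C1-O3 to be weak bonds. The forecaster reasoned that release of stable sulfur dioxide and the gain of diene conjugation should keep the barrier down. The forecaster thought the methoxymethyl group should trim the barrier slightly by easing partial positive character at C6. For the overall energy, the forecaster reasoned that the reverse direction would trade two pi bonds for two sigma bonds and should run downhill in electronic energy. The forecaster judged that the cis geometry at C6-C2 in the diene should cost energy. The loss of sulfur dioxide should then be endothermic in electronic energy.

Now we want the height of the pass. What follows is electronic energy at ωB97M-V/def2-TZVP on geometries from B3LYP-D3(BJ)/def2-SVP in the gas phase wherever nothing else is named, with each barrier counted from the reactant at its lowest located minimum. At the transition state the reacting atoms form a ring of six atoms, and the path is endo.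

The calculation finds a 30.6 kcal/mol barrier in electronic energy above the reactant at its lowest located minimum at ωB97M-V/def2-TZVP//B3LYP-D3(BJ)/def2-SVP in the gas phase. On the height of this pass, the blind forecast of 23.0 kcal/mol for the barrier in electronic energy above the reactant at its lowest located minimum at ωB97M-V/def2-TZVP//B3LYP-D3(BJ)/def2-SVP in the gas phase lies 7.6 kcal/mol under the calculated value.

Let us walk through the kinds of energy from there. Next on the board comes a 28.8 kcal/mol barrier in electronic energy with zero-point energy above the reactant at its lowest located minimum at ωB97M-V/def2-TZVP//B3LYP-D3(BJ)/def2-SVP in the gas phase. We then write down a 29.0 kcal/mol barrier in enthalpy above the reactant at its lowest located minimum at ωB97M-V/def2-TZVP//B3LYP-D3(BJ)/def2-SVP in the gas phase. From there we reach a 28.6 kcal/mol barrier in free energy (harmonic, 1 atm) above the reactant at its lowest located minimum at ωB97M-V/def2-TZVP//B3LYP-D3(BJ)/def2-SVP in the gas phase. Treating the low modes differently gives a 28.6 kcal/mol barrier in free energy (low modes after Grimme, 1 atm) above the reactant at its lowest located minimum at ωB97M-V/def2-TZVP//B3LYP-D3(BJ)/def2-SVP in the gas phase.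

The standard state names the reference concentration of dissolved species, or the reference pressure of a gas, to which a free energy is referred. Changing that reference gives a 28.6 kcal/mol barrier in free energy (harmonic, 1 M) above the reactant at its lowest located minimum at ωB97M-V/def2-TZVP//B3LYP-D3(BJ)/def2-SVP in the gas phase. With both changes made we have a 28.6 kcal/mol barrier in free energy (low modes after Grimme, 1 M) above the reactant at its lowest located minimum at ωB97M-V/def2-TZVP//B3LYP-D3(BJ)/def2-SVP in the gas phase.

What about the starting point of the count? The minimum at the reactant end of the path is a starting point of its own. From it the calculation counts a 30.6 kcal/mol barrier in electronic energy above the minimum at the reactant end of the path at ωB97M-V/def2-TZVP//B3LYP-D3(BJ)/def2-SVP in the gas phase.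

Where does the step lead? We note a reaction energy in electronic energy between the minima at the two ends of the path at B3LYP-D3(BJ)/def2-SVP in the gas phase that comes to 9.0 kcal/mol. We also note a reaction energy in electronic energy between the minima at the two ends of the path at ωB97M-V/def2-TZVP//B3LYP-D3(BJ)/def2-SVP in the gas phase that comes to 5.5 kcal/mol. The calculation adds a reaction energy in electronic energy between the separate, relaxed molecules of the two sides at ωB97M-V/def2-TZVP//B3LYP-D3(BJ)/def2-SVP in the gas phase that comes to 10.3 kcal/mol. The blind forecast of 9.0 kcal/mol for the reaction energy in electronic energy between the separate, relaxed molecules of the two sides at ωB97M-V/def2-TZVP//B3LYP-D3(BJ)/def2-SVP in the gas phase lies 1.3 kcal/mol under the calculated value and counts as a hit.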